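Given the step `C/[N:7]=[C:6](\C)[O:9][c:2]1ccccc1Br>>C[N:7]([C:6](C)=[O:9])[c:2]1ccccc1Br`, what must happen at its reacting atoms for C2-N7 to be made and C2-O9 to be broken? As drawn, from left to right, this step is a Chapman rearrangement. The reactant is an aryl imidate: O9 links the benzene ring at C2 to C6, and C6 also bears a methyl group and a double bond to N7, which carries a methyl group of its own. The ring carbon next to C2 bears bromine. C2 is the ring carbon at which both of the named bonds end: it is bonded to O9 in the reactant and to N7 in the product. In the reactant, N7 and O9 are both bonded to C6. The product is an amide whose nitrogen N7 carries three carbons: C2, C6 and the methyl carbon. C6-N7 drops to a single bond. O9-C6 rises to a double bond, and O9 ends as the carbonyl oxygen on C6. The zero of every barrier is the reactant at its lowest located minimum; the geometries are those optimised in the gas phase, and a solvent model enters by single-point energies on them; one level serves throughout, B3LYP-D3(BJ)/def2-SVP, and the energies are electronic. In the gas phase this step's barrier is 38.6 kcal/mol; in a conductor-like polarizable continuum model of acetonitrile it is 36.5 kcal/mol, a shift of -2.1 kcal/mol with the change of medium. With 151 steps of this class counted, the barrier shifts by a median of -2.1 kcal/mol, in eight of ten steps by -3.5 kcal/mol to -1.1 kcal/mol; this step, itself counted, lies within that span. Should a further step of the class come up, take 2.1 kcal/mol off the value in the gas phase, and the result estimates that step's barrier in the conductor-like model of acetonitrile, plus or minus 1.4 kcal/mol, the span's greatest distance from the median; what the margin covers is the shift's spread among the counted steps, not a model's error; with 1.4 kcal/mol of margin on 2.1 kcal/mol, eight cases of ten share the sign of the shift, while its size runs from -3.5 kcal/mol to -1.1 kcal/mol. Put to this step, the rule gives 38.6 kcal/mol less 2.1 kcal/mol, or 36.5 kcal/mol: to the tenth the barrier computed in the conductor-like model of acetonitrile; the barrier in the gas phase, left as it is, lies 2.1 kcal/mol from the value computed in the conductor-like model of acetonitrile.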